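`O=c1o[cH:6][cH:7][cH:2][cH:1]1.CC(=O)N(C)[C:8](C)=[CH2:4]>>CC(=O)N(C)[C@@:8]1(C)[C@H:6]2OC(=O)[C@H:1]([CH:2]=[CH:7]2)[CH2:4]1`

`O=c1o[cH:6][cH:7][cH:2][cH:1]1.C[C:8](C)=[CH2:4]>>C[C:8]1(C)[C@H:6]2OC(=O)[C@H:1]([CH:2]=[CH:7]2)[CH2:4]1`

The pair shown is made of two reactions of a single class: from left to right as drawn, a Diels-Alder reaction of a 2-pyrone with an alkene each time.

A single group separates these two drawings: the acetyl(methyl)amino member has an acetyl(methyl)amino group on C8, and the methyl member has a methyl group there. On the left-hand side of each reaction stand two molecules. One is the pyrone, identical in both members, with C1 beside the ring carbonyl, C6 beside the ring oxygen, and double bonds at C1-C2 and C7-C6. The other is an alkene whose double bond joins the methylene carbon C4 to C8. On the right-hand side of each stands one molecule, a bridged bicyclic lactone.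

That product has two bonds the left-hand side lacks, C1-C4 and C6-C8, both carbon-carbon single bonds. No bond between two atoms is lost outright; three double bonds are gone instead. C1-C2, C7-C6 and C4-C8 each drops to a single bond, and C2-C7 rises to a double bond.

The changed group stands directly on C8, an atom whose bonds change, on both sides of the reaction. On the left, C8 is the alkene carbon that carries the group, and C4 is the other end of that double bond. On the right, C8 is a ring carbon bonded to C4 and C6, so the group is next to both of those atoms, and C4 stands between C8 and C1. In the acetyl(methyl)amino member, nitrogen is the atom of the group bonded to C8, and the acetyl and the methyl are attached to that nitrogen.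

Reactants and products keep the structures optimised at B3LYP-D3(BJ)/def2-SVP, where their harmonic frequencies are computed as well; a difference of 1.0 kcal/mol or less is too close to call; above that, the lower reaction energy is the more negative or less positive one; the reaction energies compared come from the single level B3LYP-D3(BJ)/def2-SVP, for the gas phase; both reaction energies are defined alike: the difference between the separate, relaxed molecules of the two sides, with the left-hand side subtracted; the zero-point-corrected energy of a molecule is its electronic energy together with what its harmonic vibrations hold at absolute zero.

The reaction energies in electronic energy are -21.1 kcal/mol (the acetyl(methyl)amino member) and -24.1 kcal/mol (the methyl member); the methyl member's reaction energy is the lower of the two, by 3.0 kcal/mol.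

The acetyl(methyl)amino member's reaction energy in the zero-point-corrected energy amounts to -16.1 kcal/mol, the methyl member's to -19.2 kcal/mol; the difference comes to 3.1 kcal/mol, and the lower value belongs to the methyl member.

The difference, the methyl member's reaction energy less the acetyl(methyl)amino member's, is itself a reaction energy: that of a formal exchange, the methyl member's reaction run forwards and the acetyl(methyl)amino member's run backwards.

The shifts from electronic energy to the zero-point-corrected energy are +5.0 kcal/mol (the acetyl(methyl)amino member) and +4.9 kcal/mol (the methyl member); the difference reads -3.0 kcal/mol in electronic energy and -3.1 kcal/mol in the zero-point-corrected energy and so changes by 0.1 kcal/mol.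

Within the class (178 counted pairs from 125 reactions), this change of the kind of energy shifts a reaction energy by 4.7 kcal/mol and the difference within a pair by 0.1 kcal/mol, median sizes; in eight pairs out of ten the difference changes by at most 0.3 kcal/mol; a lower member can be named in electronic energy in 124 pairs: in the zero-point-corrected energy the same member is lower in 115, the other in none, and the call is too close in 9; this pair was itself counted.

Given a further pair from this class, the difference in electronic energy serves as the estimate in the zero-point-corrected energy, to within 0.3 kcal/mol eight times out of ten; the ranking is kept in 115 of 124 ranked pairs; for a single reaction energy the median shift is 4.7 kcal/mol, two times the difference's 0.1 kcal/mol or more; what is measured is the change of the kind of energy, not the error of the harmonic treatment.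

This pair's own difference changes by 0.1 kcal/mol between the two settings, within the rule's 0.3 kcal/mol; and the methyl member keeps the lower reaction energy from electronic energy to the zero-point-corrected energy.

How often such an estimate holds was counted on some computed cases of the class; for further cases it may hold less often.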